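Which molecules stand on each side of the step `CCOC[C@@:4]1([Cl:2])[N:6]=[N:5]1>>CCOC[C:4][Cl:2].[N:6]#[N:5]`, and which bonds between the labelled atoms are gone on the product side?

C4, the reacting carbon, bears a chlorine atom, Cl2, and an ethoxymethyl chain, whose methylene carbon is bonded directly to it; its other two bonds go to the nitrogens N5 and N6. As drawn, from left to right, this step is a loss of dinitrogen from a diazirine to a carbene. The reactant `CCOC[C:4]1([Cl:2])[N:6]=[N:5]1` is a three-membered ring of C4, N5 and N6, with a double bond between the two nitrogens, and the ether oxygen of the chain stands one carbon away from C4. On the product side stand two separate molecules. One is the carbene `CCOC[C:4][Cl:2]`, in which C4 has two neighbours, Cl2 and the methylene carbon. The other is dinitrogen `[N:6]#[N:5]`, made of N5 and N6. No bond on the product side is new between atoms that were apart. C4-N6 and C4-N5 break, and N6-N5 rises to a triple bond.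

By reaction energy is meant the difference between the separate, relaxed molecules of the two sides; the comparison is of electronic energies in the gas phase; only the level of the energy changes: the geometries are those of B3LYP-D3(BJ)/def2-SVP. This step's reaction energy reads 10.3 kcal/mol at B3LYP/def2-SVP and 13.3 kcal/mol at B3LYP-D3(BJ)/def2-SVP; that is a shift of +3.0 kcal/mol. For this class (107 counted steps), the shift has a median of +3.3 kcal/mol, eight of ten from +2.5 kcal/mol to +4.5 kcal/mol; among those counted, this step lies inside that span. Given a further step of the class, add 3.3 kcal/mol to the value at B3LYP/def2-SVP, and the result estimates its reaction energy at B3LYP-D3(BJ)/def2-SVP, with a margin of 1.2 kcal/mol, as far as that span reaches from the median; such a margin covers the move from one level to the other and says nothing of the error left at the second. On this step: 10.3 kcal/mol plus 3.3 kcal/mol gives 13.6 kcal/mol; the calculation at B3LYP-D3(BJ)/def2-SVP has 13.3 kcal/mol; 0.3 kcal/mol apart, inside the margin. This step's reaction energy is better taken from ωB97M-V/def2-TZVP, which on the same geometries gives +7.1 kcal/mol.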